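At the reactant end of the path the two partners are still separate molecules. The azide `COc1ccc(N=[N+]=[N-])cc1` carries its three nitrogens in a chain on a benzene ring that bears a methoxy group opposite; with labels it reads `COc1ccc([N:1]=[N+:6]=[N-:5])cc1`, so N1 is the nitrogen attached to the ring, N6 the middle one with the formal positive charge, and N5 the terminal one with the formal negative charge. The other partner is the three-membered carbocycle `CC1=CC1`, labelled `C[C:4]1=[CH:3]C1`, in which C4 bears the methyl group and C3 bears a hydrogen. The product `COc1ccc([N:1]2[N:6]=[N:5][C@:4]3(C)C[C@H:3]23)cc1` shows what has to happen. N1-C3 forms and N5-C4 forms. The drawn double bond C3-C4 drops to a single bond, and N1-N6 drops to a single bond as well. In the product the small carbocycle is still there, now fused along C3-C4 to a new ring made of three nitrogens and two carbons.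

The reacting atoms N1, N6, N5, C4 and C3 form a ring of five atoms at the transition state. Several things are left open by the drawing. Where on the path does the transition state lie? How far apart are the atoms of the two new bonds there? Does the methyl-bearing end C4 bind sooner than C3, or is there nothing to choose? And how high is the barrier?

Two conventions are needed for what comes next. For the bonding, by bond order is meant the Wiberg bond order in the IAO basis, by charge the IAO charge. For the energetics, energies are given in electronic energy at B3LYP-D3(BJ)/def2-SVP in the gas phase, unless something else is named, and a barrier is counted from the complex of the two partners.

The place to begin is the start of the stretch, with attention on the two nitrogen-carbon distances: at 2% of the stretch of the path in which the bonds change the electronic energy at B3LYP-D3(BJ)/def2-SVP in the gas phase is 10.5 kcal/mol above the complex of the two partners, with N1-C3 at 2.50 Å (bond order 0.06), N5-C4 at 2.60 Å (0.05).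

The next thing to look at is the top of the profile and the same two contacts there. In the calculation, at 31% of that stretch the energy is 16.3 kcal/mol, with N1-C3 at 2.25 Å (bond order 0.24), N5-C4 at 2.24 Å (0.26). As for its character, judged by how far the bond changes have come, the transition state is early.

The question of the two ends of the azide remains. The computed bond orders show that at the transition state, N5-C4 and N1-C3 are about equally far along. Beyond the saddle point each bond can be followed to the middle of its own change: N1-C3 reaches half of its change at 53% of the stretch of the path in which the bonds change, and N5-C4 reaches half of its change at 50% of that stretch. On the overall form of the profile, the path runs in one stage.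

What is left is the height of the barrier. The level of the geometry yields a barrier in electronic energy above the complex of the two partners at B3LYP-D3(BJ)/def2-SVP in the gas phase that comes to 16.3 kcal/mol. A single-point evaluation on the same geometries has a barrier in electronic energy above the complex of the two partners at ωB97M-V/def2-TZVP//B3LYP-D3(BJ)/def2-SVP in the gas phase that comes to 20.0 kcal/mol.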